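Which bonds have to be made and broken in `C#[CH:2].C=[C:9](C)[C:5](C)=O>>C#[C:2][C:5](C)=O.C=[CH:9]C`, and how high is the barrier of that step?

A carbon-carbon bond forms, a carbon-hydrogen bond forms, a carbon-carbon bond breaks and a carbon-hydrogen bond breaks: this pattern the step shares with the other members of its class, steps that start from two molecules, all from a public data set, all recomputed at one level. Membership goes by the changing bonds and by which of them share an atom, not by what else the molecules bear; the largest member has 10 non-hydrogen atoms.

Begin with the new bonds: C5-C2 forms and C9-H2 forms. Of the old bonds, C2-H2 breaks and C5-C9 breaks. One molecule is ethyne, two carbons joined by a triple bond with one hydrogen on each; C2 is one of these carbons and H2 is its hydrogen. The other molecule is a ketone of five carbons and one oxygen. Its carbonyl carbon is C5, which bears the oxygen through a double bond, a methyl group and C9. C9 is an alkene carbon, which bears a methylene end through a double bond, a methyl group and C5. The link between these two carbons is a single bond as drawn. At the saddle point C2, H2, C9 and C5 make up a ring of four atoms. The products are an alkynyl ketone, in which C2 bears C5 in the place of H2, and propene, in which C9 bears the former H2 in the place of C5.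

In this class two molecules meet at the saddle point; level, geometries and harmonic frequencies: B3LYP-D3(BJ)/def2-SVP, gas phase; both barriers count from the separated molecules. To the electronic barrier is added the change in zero-point energy, the energy that a molecule's vibrations keep even at absolute zero. The electronic barrier of this step, 78.6 kcal/mol, becomes 76.1 kcal/mol with zero-point energy: the correction amounts to -2.5 kcal/mol. 85 of this class's steps give a median correction of -1.5 kcal/mol; their middle four fifths span -2.5 kcal/mol to -0.6 kcal/mol; the step told here lies at the lower end of that range. Taking 1.5 kcal/mol off the electronic barrier of each of these steps gave the one with zero-point energy to within 1.0 kcal/mol in at least four cases in five: the margin to keep. What the median correction gives here, 77.1 kcal/mol, misses the computed 76.1 kcal/mol by 1.0 kcal/mol: inside the margin.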